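What does the barrier of this step read in two kinds of calculation, and what allowance belongs to a next step like it?

Begin with the groups as drawn in `C/[NH+:1]=[C-:7]/[CH2:4][C:5](=O)O>>C[NH:1][C:7]([C:5](=O)O)=[CH2:4]`: a methyl group sits on N1, the methylene carbon C4 stands next to C7, and C4 carries C5, the carbon of the carboxylic acid group. The bonds that change in this step: a carbon-carbon bond forms, a carbon-carbon bond breaks, a carbon-carbon single bond becomes a double bond and a carbon-nitrogen double bond becomes a single bond; the members of its class, steps that start from one molecule, drawn from a public data set and recomputed here, share this pattern. In the steps of one class the same bonds change and the same ones share an atom; the members have at most 10 non-hydrogen atoms.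

The reactant is a single open-chain molecule with a double bond between N1 and C7. N1 also bears a hydrogen and the formal positive charge, while C7 bears the formal negative charge and no hydrogen. C5 holds a carbonyl oxygen and a hydroxyl group, and it is the atom that changes partners. The C5-C4 bond breaks and the C5-C7 bond forms, which carries the carboxylic acid group from C4 over to C7. N1-C7 drops to a single bond, and C7-C4 rises to a double bond. At the saddle point, three of the four labelled atoms form a ring, and the fourth lies outside it. The product has no formal charges: C7 now bears N1, C5 and a double bond to C4, and C4 is a terminal methylene group.

Both barriers are electronic energies in the gas phase, counted from the minimum at the reactant end of the path, on geometries from B3LYP-D3(BJ)/def2-SVP. This step's barrier reads 29.1 kcal/mol at B3LYP/def2-SVP and 29.0 kcal/mol at B3LYP-D3(BJ)/def2-SVP, a move by -0.1 kcal/mol. Among the 137 steps of its class computed alike the median move is +0.2 kcal/mol; between -0.4 kcal/mol and +0.6 kcal/mol lie eight of ten: this step lies inside that span. The class's median move is small, +0.2 kcal/mol, so it is the allowance that counts; take the barrier at B3LYP/def2-SVP of a next step computed alike and add the median of its class; the barrier at B3LYP-D3(BJ)/def2-SVP should lie within 0.6 kcal/mol of that: eight of ten or more of the counted steps lay inside. 0.1 kcal/mol is this step's miss with nothing added, 0.3 kcal/mol its miss with the median added (29.1 kcal/mol gives 29.3 kcal/mol, against 29.0 kcal/mol at B3LYP-D3(BJ)/def2-SVP); the second is within the allowance; here the barrier at B3LYP/def2-SVP taken as it is lies nearer than the sum. This step is itself among the 137 steps counted.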